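`N#C[C:4]1=[C:5](C#N)[C@@:10]2(C3CC3)[CH:11]=[CH:9][C@@H:7]1[CH2:2][CH2:8]2`

The bonds in question are C10-C8 and C7-C2, in the reaction `N#C[C:4]1=[C:5](C#N)[C@@:10]2(C3CC3)[CH:11]=[CH:9][C@@H:7]1[CH2:2][CH2:8]2>>N#C[c:4]1[c:5](C#N)[c:10](C2CC2)[cH:11][cH:9][cH:7]1.[CH2:2]=[CH2:8]`. As drawn, from left to right, this step is a retro-Diels-Alder loss of an alkene from a bicyclooctadiene to an arene. The reactant, `N#C[C:4]1=[C:5](C#N)[C@@:10]2(C3CC3)[CH:11]=[CH:9][C@@H:7]1[CH2:2][CH2:8]2`, is a bicyclic dinitrile with two bridgehead carbons, C7 and C10, joined by three bridges of two atoms each: C4 and C5, C9 and C11, C2 and C8. Any two of these bridges close a ring of six atoms. The bridge of C4 and C5 is drawn as a double bond with a cyano group on each carbon, and the bridge of C9 and C11 as a double bond with a hydrogen on each carbon. The bridge of C2 and C8 is saturated and consists of two methylene groups. C10 carries a cyclopropyl group and C7 a hydrogen atom. The product side holds two molecules: `N#C[c:4]1[cH:7][cH:9][cH:11][c:10](C2CC2)[c:5]1C#N`, a benzene ring with cyano groups on two neighbouring carbons and a cyclopropyl group on the next carbon, and ethene, `[CH2:2]=[CH2:8]`. Each bond that breaks joins a bridgehead to a methylene carbon: C10-C8 breaks and C7-C2 breaks. The drawing has no new bond between atoms that stand apart in the reactant. C2-C8 rises to a double bond, the one of ethene. The atoms C4, C5, C10, C11, C9 and C7 make up the ring of the arene. In that ring, C10-C5, C10-C11, C4-C7 and C7-C9, drawn single in the reactant, gain double-bond character. C5-C4 and C9-C11, drawn double in the reactant, are ring bonds of the arene. No atom carries a formal charge on either side. Both reaction energies are differences between the separate, relaxed molecules of the two sides, product side less reactant side; geometries, harmonic frequencies and energies are all computed at B3LYP-D3(BJ)/def2-SVP in the gas phase; the class is one in which one molecule becomes two; each species counts as an ideal gas at 1 atm, 298.15 K. This step's reaction energy is 0.2 kcal/mol in electronic energy and -16.7 kcal/mol in free energy: a correction of -16.9 kcal/mol. One molecule ends as two, so vibration has turned into free motion: the entropy term alone comes to -13.9 kcal/mol; beside the entropy term stands -3.0 kcal/mol of zero-point energy and thermal enthalpy. Over all 8,144 computed steps in which one molecule becomes two, whatever their class, none larger than 24 non-hydrogen atoms, the middle one of the corrections is -15.1 kcal/mol; four in five stay between -17.1 kcal/mol and -13.3 kcal/mol; without a class to go by, the estimate is the electronic reaction energy less 15.1 kcal/mol, give or take 2.0 kcal/mol. That margin comes from the steps counted, most of which lose a small molecule, and does not hold for every class: many steps that split a molecule take off about 18 kcal/mol. The 149 steps counted for this class have their median correction at -16.5 kcal/mol, and four in five of the corrections lie between -17.0 kcal/mol and -15.8 kcal/mol; the step told here stands inside that range. With the class known, take 16.5 kcal/mol off a further step's electronic reaction energy to get the one in free energy, with a margin of 0.7 kcal/mol, that range's farthest reach from its median; both margins are on the correction between the two kinds of energy, neither on the level's own error. On this step the coarser rule gives -14.9 kcal/mol against -16.7 kcal/mol computed: 1.8 kcal/mol apart, inside the coarser rule's margin of 2.0 kcal/mol. The class's rule yields 0.2 kcal/mol less 16.5 kcal/mol, that is -16.3 kcal/mol, and leaves 0.4 kcal/mol to the computed -16.7 kcal/mol: inside the class's margin of 0.7 kcal/mol; the nearer estimate is the class's.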